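The question is how high the barrier of this step stands and how long the bonds that form are at the saddle point.

The drawn reaction is `c1(c(=O)[nH]c(n([C@H]2C[C@H](O)[C@@H](CO)O2)c1)=O)-c1sc(cc1)[C:6]#[CH:4].C1(CCCCC1)[N:9]=[N+:7]=[N-:1]>>c1cc(-c2cn([C@@H]3O[C@@H]([C@@H](O)C3)CO)c(=O)[nH]c2=O)sc1-[c:6]1[n:1][n:7][n:9]([cH:4]1)C1CCCCC1`. On the left stand two molecules. The substrate carries a thiophene ring between its uracil ring and a terminal alkyne, and in that alkyne C6 bears the thiophene ring while C4 bears the hydrogen. The cyclohexyl azide has the chain N9, N7, N1, with N9 on the cyclohexyl ring and N1 at the open end. Two bonds form, C4-N9 and C6-N1. The product holds a new five-membered ring of two carbons and three nitrogens. The reaction is a cycloaddition of an azide to a terminal alkyne that gives the 1,4-triazole.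

The forecaster saw the drawings, the bonds that change, the method and what was asked, but no number. The forecaster reasoned that the azide must bend and that the alkyne must lose linearity. It reasoned that this distortion would make up the greater part of the barrier. The forecaster expected early orbital interaction to offset only part of that cost. The forecaster thought that the cyclohexyl group would have little effect. The forecaster reasoned that the thiophene ring would conjugate with the alkyne and soften it, and it reasoned that this would lower the barrier a little. The forecaster judged that the large uracil nucleoside would contribute little in the gas phase. For the transition state, the forecaster pictured two forming bonds of unequal length. It reasoned that the terminal carbon C4 could approach closely, and it mistook N9 for the more electrophilic end of the azide, which is in fact the terminal nitrogen N1. The forecaster argued that C6 could carry developing positive character stabilised by the thiophene ring. It concluded that C4-N9 should be the shorter bond and that C6-N1 should be the longer one.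

Behind both energies and geometries stands a neural network potential, OrbMol v2. The potential aims to copy ωB97M-V/def2-TZVPD. Energies and geometries both carry a correction from a small network taught on related steps at the potential's target DFT level. Counting starts at the separated molecules, with gas-phase electronic energy. This step carries a -75.3 kcal/mol reaction energy between the separate, relaxed molecules of both sides. Its climb comes out as a 19.4 kcal/mol barrier, and the blind guess of 19.0 kcal/mol for the barrier lies 0.4 kcal/mol under the calculated value. The path began from one initial conformer.

Now the bonds. The charges and the Wiberg bond orders stem from GFN2-xTB. The two forming bonds show C4-N9 with a bond order of 0.27 in the transition structure and C6-N1 with a bond order of 0.25. The alkyne and azide bonds show C4-C6 with a bond order of 2.48, N9-N7 with a bond order of 1.48 and N7-N1 with a bond order of 2.08. The closed ring has a C4-N9 distance of 1.35 Å at the path's product end and C6-N1 at 1.36 Å at the end of the path. At the terminal carbon, the optimised structure has a C4-N9 distance of 2.09 Å at the transition state. The forecast of 2.10 Å for C4-N9 is 0.01 Å longer than the calculated value. The bond at the thiophene-bearing carbon appears as C6-N1 at 2.20 Å at the saddle point, and the forecast of 2.27 Å for C6-N1 is 0.07 Å longer than the calculated value.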